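`[H]/N=[C:4]1/[N:5]=[CH:1]N=[C:9]1C`

C9-C1 has to be made and C4-C9 has to be broken in the step `[H]/N=[C:4]1/[N:5]=[CH:1]N=[C:9]1C>>C[C:9]1=N[C@H:1]1[N:5]=[C:4]=N`. A class here gathers steps in which the same bonds change; in this step a carbon-carbon bond forms, a carbon-carbon bond breaks, a carbon-nitrogen single bond becomes a double bond and a carbon-nitrogen double bond becomes a single bond; its fellow members are steps that start from one molecule, from two public data sets, recomputed here. Of a structure only the changing bonds, and which of them have an atom in common, decide on membership; 10 non-hydrogen atoms is the largest member's size. The reactant is a five-membered ring built from C4, N5, C1, a ring nitrogen without a label and C9. Two double bonds stand in this ring, one between N5 and C1 and one between the unlabelled nitrogen and C9. C4 carries an exocyclic imine nitrogen, which bears a hydrogen; C1 bears a hydrogen and C9 a methyl group. C9 and C1 are both bonded to the unlabelled nitrogen, and C4 and N5 link them the other way round the ring. C4-C9 breaks, which opens the five-membered ring, and C9-C1 closes a three-membered ring of C1, C9 and the unlabelled nitrogen, an azirine ring. C4-N5 rises to a double bond, and C1-N5 drops to a single bond. In the product C1 is a stereocentre bearing a hydrogen and N5 beside its two ring bonds, and C9 bears the methyl group on the new ring. C4 stands between two double bonds, one to N5 and one to the imine nitrogen, in a carbodiimide unit. One level throughout, B3LYP-D3(BJ)/def2-SVP, geometries and harmonic frequencies included; 298.15 K, an ideal gas at 1 atm; in this class one molecule passes through the saddle point; each barrier is taken from the minimum at the reactant end of the path. To reach a free energy of activation the electronic barrier is corrected for zero-point energy, for thermal enthalpy and, through minus the temperature times its change, for entropy. This step has an electronic barrier of 78.9 kcal/mol; in free energy it stands at 73.8 kcal/mol: a correction of -5.1 kcal/mol. Taken alone the entropy term amounts to -1.7 kcal/mol; with one molecule, translation is kept and rotation nearly so, and what changes is vibration. -2.2 kcal/mol is the median correction over 139 of the class's steps, and -4.0 kcal/mol to -0.6 kcal/mol holds four in five of them; the step told here lies under that range. For a further step of the class: its electronic barrier less 2.2 kcal/mol, margin 1.8 kcal/mol: enough in at least four of five counted steps. For this step the median correction gives 76.7 kcal/mol, the computed barrier 73.8 kcal/mol: a gap of 2.9 kcal/mol, outside the margin.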